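Start from the groups as drawn in `C[N-:3][N+:9]#[C:4]c1ccccc1.OC[C:1]#[CH:7]>>C[n:3]1[n:9][c:4](-c2ccccc2)[cH:7][c:1]1CO`. N3 bears a methyl group and C4 a phenyl ring, with N9 between them. C1 bears a hydroxymethyl group, and C7 a hydrogen. Two bonds form, C4-C7 and N3-C1. The product has a ring of five atoms. As drawn, from left to right, this step is a 1,3-dipolar cycloaddition of a nitrile imine to an alkyne.

What has to be known about this step? Two things: how high its barrier stands, and where the step ends. From the structures one would expect a reactive dipole to meet a reasonable alkyne. The forecaster reasoned that the hydroxymethyl group would act as a neutral alkyl substituent. It expected neither strong activation nor much polarization from that group. The phenyl group on C4 should delocalize some charge out of the dipole and raise the barrier a little. For the end of the step, the forecaster argued that two pi bonds would be traded for two new single bonds. It reasoned that the new ring would be aromatic and that the step should be exothermic.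

Reasoning of that kind needs testing against numbers, and a number needs a setting. The setting, unless another is named: electronic energy, ωB97M-V/def2-TZVP//B3LYP-D3(BJ)/def2-SVP, the gas phase, with a barrier measured from the complex of the two partners. The saddle point stands at a barrier of 13.5 kcal/mol in electronic energy above the complex of the two partners at ωB97M-V/def2-TZVP//B3LYP-D3(BJ)/def2-SVP in the gas phase. The blind forecast of 15.0 kcal/mol for the barrier in electronic energy above the complex of the two partners at ωB97M-V/def2-TZVP//B3LYP-D3(BJ)/def2-SVP in the gas phase came out 1.5 kcal/mol too high, which counts as a hit.

Is that one barrier, or one of several? A sceptic goes through the kinds of energy in turn. The next kind brings a barrier of 13.1 kcal/mol in electronic energy with zero-point energy above the complex of the two partners at ωB97M-V/def2-TZVP//B3LYP-D3(BJ)/def2-SVP in the gas phase. What does enthalpy say? Its answer is a barrier of 12.3 kcal/mol in enthalpy above the complex of the two partners at ωB97M-V/def2-TZVP//B3LYP-D3(BJ)/def2-SVP in the gas phase. And free energy? Here the calculation reaches a barrier of 14.3 kcal/mol in free energy (harmonic, 1 atm) above the complex of the two partners at ωB97M-V/def2-TZVP//B3LYP-D3(BJ)/def2-SVP in the gas phase.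

Soft vibrations deserve a separate question. The treatment of low modes after Grimme places each vibration's entropy between that of a harmonic oscillator and that of a free rotor, the closer to the rotor the softer the vibration, and it leaves zero-point energy and enthalpy harmonic. That treatment brings a barrier of 13.9 kcal/mol in free energy (low modes after Grimme, 1 atm) above the complex of the two partners at ωB97M-V/def2-TZVP//B3LYP-D3(BJ)/def2-SVP in the gas phase. The standard state remains to be asked about, and here stand a barrier of 14.3 kcal/mol in free energy (harmonic, 1 M) above the complex of the two partners at ωB97M-V/def2-TZVP//B3LYP-D3(BJ)/def2-SVP in the gas phase and a barrier of 13.9 kcal/mol in free energy (low modes after Grimme, 1 M) above the complex of the two partners at ωB97M-V/def2-TZVP//B3LYP-D3(BJ)/def2-SVP in the gas phase.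

Where does the step lead? The path ends with a reaction energy of -100.9 kcal/mol in electronic energy between the minima at the two ends of the path at B3LYP-D3(BJ)/def2-SVP in the gas phase. The calculation also reaches a reaction energy of -106.4 kcal/mol in electronic energy between the minima at the two ends of the path at ωB97M-V/def2-TZVP//B3LYP-D3(BJ)/def2-SVP in the gas phase. The blind forecast of -72.0 kcal/mol for the reaction energy in electronic energy between the minima at the two ends of the path at ωB97M-V/def2-TZVP//B3LYP-D3(BJ)/def2-SVP in the gas phase came out 34.4 kcal/mol too high.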